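`F/[CH:4]=[CH:1]/[CH:8]=[CH2:9].N#Cc1cccc([CH:3]=[O:5])c1`

Question: how high is the barrier of the step below, and which number does "the barrier" stand for? Answer: in the diene, C4 carries the fluorine at one end and C9 is the methylene end at the other. In the partner, the carbonyl carbon C3 is bonded to O5 and to a benzene ring, and that ring carries a cyano group in the meta position. The reaction as drawn is `F/[CH:4]=[CH:1]/[CH:8]=[CH2:9].N#Cc1cccc([CH:3]=[O:5])c1>>N#Cc1cccc([C@@H:3]2[C@H:4](F)[CH:1]=[CH:8][CH2:9][O:5]2)c1`. As drawn, from left to right, this step is a hetero-Diels-Alder reaction of a diene with a heterodienophile. Two bonds form: C4-C3 and C9-O5. C1-C8 rises to a double bond, while C4-C1 drops to a single bond, C8-C9 drops to a single bond and C3-O5 drops to a single bond. The product is a six-membered ring containing O5, with the fluorine on C4 and the aryl ring on C3. The transition state is endo, and its reacting atoms form a ring of six atoms.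

How high does this saddle point stand, and what happens to that figure as the kind of energy changes? The level is ωB97M-V/def2-TZVP//B3LYP-D3(BJ)/def2-SVP in the gas phase, the energies are given in electronic energy and a barrier is counted from the separated molecules, unless something else is named. The calculation gives a 24.3 kcal/mol barrier in electronic energy above the separated molecules at ωB97M-V/def2-TZVP//B3LYP-D3(BJ)/def2-SVP in the gas phase. Zero-point energy is the vibrational energy that a molecule keeps even in its lowest vibrational state. With this term included, the step has a 26.2 kcal/mol barrier in electronic energy with zero-point energy above the separated molecules at ωB97M-V/def2-TZVP//B3LYP-D3(BJ)/def2-SVP in the gas phase. Measured as a shift, the barrier, counted from the separated molecules, rises by 1.9 kcal/mol when electronic energy with zero-point energy takes the place of electronic energy at B3LYP-D3(BJ)/def2-SVP in the gas phase.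

Enthalpy is the next kind, and here the step shows a 25.2 kcal/mol barrier in enthalpy above the separated molecules at ωB97M-V/def2-TZVP//B3LYP-D3(BJ)/def2-SVP in the gas phase. For this change of kind, the barrier, counted from the separated molecules, moves by 0.9 kcal/mol when enthalpy takes the place of electronic energy at B3LYP-D3(BJ)/def2-SVP in the gas phase: the two values count as about the same.

Free energy comes next, and its harmonic form gives a 39.7 kcal/mol barrier in free energy (harmonic, 1 atm) above the separated molecules at ωB97M-V/def2-TZVP//B3LYP-D3(BJ)/def2-SVP in the gas phase. As a shift, the barrier, counted from the separated molecules, rises by 15.4 kcal/mol when free energy (harmonic, 1 atm) takes the place of electronic energy at B3LYP-D3(BJ)/def2-SVP in the gas phase. What does the treatment of the low modes do to this figure? The answer is a 40.5 kcal/mol barrier in free energy (low modes after Grimme, 1 atm) above the separated molecules at ωB97M-V/def2-TZVP//B3LYP-D3(BJ)/def2-SVP in the gas phase. The matching shift is this: the barrier, counted from the separated molecules, rises by 16.2 kcal/mol when free energy (low modes after Grimme, 1 atm) takes the place of electronic energy at B3LYP-D3(BJ)/def2-SVP in the gas phase.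

The standard state remains. The harmonic form now gives a 37.8 kcal/mol barrier in free energy (harmonic, 1 M) above the separated molecules at ωB97M-V/def2-TZVP//B3LYP-D3(BJ)/def2-SVP in the gas phase. Its shift is this: the barrier, counted from the separated molecules, rises by 13.5 kcal/mol when free energy (harmonic, 1 M) takes the place of electronic energy at B3LYP-D3(BJ)/def2-SVP in the gas phase. The Grimme treatment now gives a 38.6 kcal/mol barrier in free energy (low modes after Grimme, 1 M) above the separated molecules at ωB97M-V/def2-TZVP//B3LYP-D3(BJ)/def2-SVP in the gas phase. Here too there is a shift: the barrier, counted from the separated molecules, rises by 14.3 kcal/mol when free energy (low modes after Grimme, 1 M) takes the place of electronic energy at B3LYP-D3(BJ)/def2-SVP in the gas phase.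

Where does the step lead? The step shows a -17.3 kcal/mol reaction energy in electronic energy between the minima at the two ends of the path at B3LYP-D3(BJ)/def2-SVP in the gas phase. It also shows a -20.1 kcal/mol reaction energy in electronic energy between the minima at the two ends of the path at ωB97M-V/def2-TZVP//B3LYP-D3(BJ)/def2-SVP in the gas phase.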